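What does "the barrier" mean for the step `O=C(/C=C/c1ccccc1)c1ccc2n(C[N:8](C)C)c(oc2c1)=O.C[CH2:5][Br:9]>>[N+:8]([CH2:5]C)(Cn1c(oc2cc(C(=O)/C=C/c3ccccc3)ccc21)=O)(C)C.[Br-:9]`, and which numbers can be quoted for it?

N8-C5 forms and C5-Br9 breaks. In the substrate, N8 carries two methyl groups and the methylene group that links it to the ring nitrogen. In the bromoethane, C5 is the methylene carbon bonded to Br9. In the product, N8 bears four carbons and a formal positive charge, and Br9 stands alone as bromide.

What happens here is a halide displacement at carbon by a tertiary amine.

How high is the saddle point between these two sides, in which kind of energy, and counted from where?

The origin of both energies and geometries is OrbMol v2, which is a neural network potential. The scale is gas-phase electronic energy, from the isolated molecules, where nothing else is named.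

The bare electronic energy comes first: the saddle point presents a barrier of 26.8 kcal/mol above the separate molecules, in electronic energy. The path began from one initial conformer.

What becomes of that number in the next kind of energy on hand, free energy with a special treatment of low modes? The treatment after Grimme gives each vibration an entropy between that of a harmonic oscillator and that of a free rotor, closer to the rotor the softer the vibration, while zero-point energy and enthalpy stay harmonic. The same saddle point then presents a barrier of 41.5 kcal/mol above the separated molecules, in free energy (low modes treated after Grimme, 298 K, 1 atm). Free energy instead of electronic energy lifts the barrier from the separate molecules by 14.7 kcal/mol.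

From where is the barrier counted: from the separate molecules, or from the minimum that the substrate and the bromoethane form as a pair? Back in electronic energy, the saddle point presents a barrier of 32.6 kcal/mol above the complex of both partners, in electronic energy. The electronic barrier is 5.8 kcal/mol higher from the two partners' complex than from the separate molecules. Turning to free energy, the saddle point presents a barrier of 34.9 kcal/mol above the two partners' complex, in free energy. The potential was trained to match ωB97M-V with def2-TZVPD.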